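`N[C:5](=O)[C@@H:7](N)[C:6](O)=[O:3]`

The ring of atoms in which the bonds change has four members at the saddle point, C5, C7, C6 and O3, in this reaction of one molecule: `N[C:5](=O)[C@@H:7](N)[C:6](O)=[O:3]>>N[C:5](=O)[O:3]/[C:6](O)=[CH:7]/N`. What changes in this step is this: a carbon-oxygen bond forms, a carbon-carbon bond breaks, a carbon-carbon single bond becomes a double bond and a carbon-oxygen double bond becomes a single bond; the class of this step holds steps that start from one molecule, taken from two public data sets and computed anew, that share one pattern of such changes with it. The sorting looks at the changing bonds and at which of them share an atom, at nothing beyond in the molecule; the members hold up to 10 non-hydrogen atoms. The reactant is built round C7, a stereocentre that bears a hydrogen, an amino group and two carbonyl carbons. One of these, C5, belongs to a primary amide group, with its amino group and its carbonyl oxygen. The other, C6, belongs to a carboxylic acid group, with a hydroxyl group and the carbonyl oxygen O3. As drawn in the reactant, O3 and C5 stand three bonds apart, along the chain through C6 and C7. C5-O3 forms between these two atoms, and C7-C5 breaks. C7-C6 rises to a double bond, and C6-O3 drops to a single bond. The product is an open chain with a new carbon-carbon double bond and a new oxygen bridge. C7 now bears its hydrogen and amino group on that double bond, and the stereocentre is gone. C6 bears the hydroxyl group and O3, and C5 is now the carbon of a carbamate group, joined through O3 to C6. Across the double bond, the amino group on C7 is drawn trans to O3. In this class one molecule passes through the saddle point; level, geometries and harmonic frequencies: B3LYP-D3(BJ)/def2-SVP; an ideal gas, 298.15 K, 1 atm; barriers count from the minimum at the reactant end of the path. Zero-point energy, thermal enthalpy and entropy all change on the way up; the first two changes, and minus the temperature times the third, make the electronic barrier a free energy of activation. A correction of -2.6 kcal/mol leads from this step's barrier of 71.1 kcal/mol in electronic energy to 68.5 kcal/mol in free energy. 244 of this class's steps give a median correction of -1.8 kcal/mol; their middle four fifths span -3.2 kcal/mol to -0.4 kcal/mol; the step told here lies inside that range. An estimate for a further step of the class: its electronic barrier with 1.8 kcal/mol taken off, give or take 1.4 kcal/mol; at least four counted steps in five bear that out. Tried on this step: 71.1 kcal/mol with 1.8 kcal/mol taken off comes to 69.3 kcal/mol; the calculation gives 68.5 kcal/mol: 0.8 kcal/mol off, inside the margin.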